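Which bonds have to be made and broken can be read from the labelled reaction: `N#Cc1cccc([CH2:9][c:7]2[n:1][o:6][c:4](=O)[o:8]2)c1>>N#Cc1cccc([CH2:9][N:1]=[C:7]=[O:8])c1.O=[C:4]=[O:6]`. The step drawn here, read from left to right, is a loss of carbon dioxide from a dioxazolone to an isocyanate (the Lossen type). One bond is new on the product side, C9-N1, and three are gone: C9-C7, N1-O6 and C4-O8. The left side is one molecule, `N#Cc1cccc([CH2:9][c:7]2[n:1][o:6][c:4](=O)[o:8]2)c1`. It contains a five-membered ring of two carbons, two oxygens and one nitrogen, running from C7 through N1, O6, C4 and O8 back to C7. C7 is the ring carbon that bears the side chain, and its neighbours are N1, O8 and C9. N1 carries no substituent outside the ring. C4 is a carbonyl carbon: besides its two ring oxygens, it bears an exocyclic oxygen that has no label. C9 is a methylene carbon bonded to a benzene ring, and that ring has a cyano group meta to C9. The right side is two molecules. One, `N#Cc1cccc([CH2:9][N:1]=[C:7]=[O:8])c1`, is the isocyanate, a chain of C9, N1, C7 and O8 in which C7 carries a double bond to each neighbour. The other, `O=[C:4]=[O:6]`, is carbon dioxide, built from C4, O6 and the unlabelled oxygen. The five ring atoms are divided between the products: N1, C7 and O8 stand in the isocyanate, C4 and O6 in carbon dioxide. C9 passes from C7 to N1, its neighbour in the ring. C7-O8 rises to a double bond, and O6-C4 rises to a double bond as well. A reaction energy is the difference between the separate, relaxed molecules of the two sides; one set of geometries, optimised at B3LYP-D3(BJ)/def2-SVP, serves both levels; the comparison is of electronic energies in the gas phase. From M06-2X/def2-TZVP to ωB97M-V/def2-TZVP this step's reaction energy goes from -38.1 kcal/mol to -36.1 kcal/mol; the shift is +2.0 kcal/mol. Over 256 counted steps of this class, the median shift is +1.6 kcal/mol and eight of ten fall between +1.4 kcal/mol and +1.9 kcal/mol; this step, one of those counted, lies over that span. With a further step of this class in hand, add 1.6 kcal/mol to its reaction energy at M06-2X/def2-TZVP to estimate the one at ωB97M-V/def2-TZVP, with a margin of 0.3 kcal/mol, as far as that span reaches from the median; what the margin covers is the shift's spread among the counted steps, not the error of either level. On this step: -38.1 kcal/mol plus 1.6 kcal/mol gives -36.5 kcal/mol; at ωB97M-V/def2-TZVP the calculation gives -36.1 kcal/mol; the difference, 0.4 kcal/mol, is outside the margin.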